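In `FC(F)(F)/[C:4]([CH:9]=[CH2:6])=[CH:7]\COC/[CH:5]=[CH:2]/C(F)(F)F>>FC(F)(F)[C:4]1=[CH:9][CH2:6][C@H:2](C(F)(F)F)[C@H:5]2COC[C@@H:7]12`, a trifluoromethyl group sits on C4 and a second one on C2, both of them reacting carbons. C7 and C5 each carry a methylene, and these two methylenes are joined through an ether oxygen, which makes a three-atom tether between the reacting carbons C7 and C5. C9 and C6 carry hydrogen alone, with C6 as the methylene end of the chain. The reactant is an open-chain triene: its diene runs C6, C9, C4, C7, and its third double bond lies between C5 and C2. Across C4-C7 the trifluoromethyl group and the tether stand on the same side; across C2-C5 they stand on opposite sides. In one reaction step the ends of the diene meet the alkene carbons: C6-C2 forms and C7-C5 forms. In the same step C2-C5 drops to a single bond, C4-C7 drops to a single bond, C6-C9 drops to a single bond, and C9-C4 rises to a double bond. The product has two new rings: one of six carbons, C6, C9, C4, C7, C5 and C2, and one of five atoms, made up of C5, C7, the two methylenes and the oxygen. C2, C5 and C7 are now saturated stereocentres, each with one hydrogen. A card (a summary in numbers, counted over reactions of one class) of this reaction's class rests on 53 reactions that we have computed ourselves; each is, as drawn, an intramolecular Diels-Alder reaction; without exception they start from a triene whose diene and alkene are joined by an ether tether; the card takes, of each reaction, the path that gives a cis ring fusion. At ωB97M-V/def2-TZVP//B3LYP-D3(BJ)/def2-SVP in the gas phase, all energies are electronic; a barrier counts from the minimum at the reactant end of the path. The card's median barrier is 22.0 kcal/mol, and eight of ten of its barriers lie between 20.1 kcal/mol and 26.0 kcal/mol. Estimating each member by the median of all the others gives a mean absolute error of 2.1 kcal/mol, and 68% of the members come out within two kcal/mol. For this reaction, left out of the count, the card says 21.9 kcal/mol. This reaction's own calculation finds a barrier of 23.0 kcal/mol. Held against the range that eight in ten of the card's barriers fill, this barrier lies inside it. Estimate and calculation lie 1.1 kcal/mol apart, the estimate too low; on the mean the card errs by 2.1 kcal/mol, so this miss is the smaller. Of the two forming bonds the card counts, in each reaction, the shorter and the longer; at the saddle point, the shorter forming bond (C7-C5 here) measures 2.12 Å to 2.23 Å in eight of ten of the card's reactions, 2.18 Å by the card's estimate and 2.27 Å in the calculation; the longer forming bond (C6-C2 here) measures 2.26 Å to 2.42 Å in eight of ten of the card's reactions, 2.34 Å by the card's estimate and 2.32 Å in the calculation.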